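The step as drawn: `O=C(O)[CH:6](C[CH:7]=[O:5])[OH:1]>>O=C(O)[C:6](C[CH2:7][OH:5])=[O:1]`.

The forecaster thought of a redox swap inside one molecule. C6 carries the carboxylic acid group, the hydroxyl O1-H1 and H6, and one methylene links it to the aldehyde carbon C7. The forecaster reasoned that H6 would leave C6 as a hydride and cross to C7, and that H1 would pass from O1 to O5 in the same motion. The alcohol carbon C6 would become a ketone carbon, and the aldehyde at C7 would become a primary alcohol. The forecaster judged the hydride leg awkward. With only the methylene between C6 and C7, H6 would have to bridge a tight gap. The forecaster expected a costly step because a strong carbon-hydrogen bond would have to break with no catalyst or solvent to help. The forecaster judged the exchange close to even in energy. It concluded that such a step should have its transition state near the middle of the path. The forecaster pictured H6 roughly midway across at that point and the O1-H1 bond lengthened.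

Now to the saddle point itself, where C6, H6, C7, O5, H1 and O1 form a ring of six atoms. The calculation locates it with a single imaginary frequency of 1534i cm-1. In that mode, O5-H1 makes up 31% of the stretching of the four forming and breaking bonds in the imaginary mode, and O1-H1 makes up 26% of the stretching of the four forming and breaking bonds in the imaginary mode.

The height of the climb comes next. For the energies, what follows is electronic energy at ωB97M-V/def2-TZVP on geometries from B3LYP-D3(BJ)/def2-SVP in the gas phase wherever nothing else is named, with each barrier counted from the minimum at the reactant end of the path. The barrier in electronic energy above the minimum at the reactant end of the path in the gas phase, always with the saddle point and the minima on both sides as optimised at B3LYP-D3(BJ)/def2-SVP, comes to 56.5 kcal/mol at B3LYP-D3(BJ)/def2-SVP, 60.5 kcal/mol at M06-2X/def2-TZVP and 60.5 kcal/mol at ωB97M-V/def2-TZVP. The blind forecast of 44.0 kcal/mol for the barrier in electronic energy above the minimum at the reactant end of the path at ωB97M-V/def2-TZVP//B3LYP-D3(BJ)/def2-SVP in the gas phase was 16.5 kcal/mol too low.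

Then the geometry, beginning with the carbon that gives up H6. At C6 the path starts with C6-H6 measuring 1.11 Å at the reactant end of the path, and the saddle point has C6-H6 measuring 1.56 Å at the transition state. At the receiving carbon the path ends with C7-H6 measuring 1.11 Å at the product end of the path, and the saddle point has C7-H6 measuring 1.43 Å at the transition state. The forecast of 1.40 Å for C7-H6 was 0.03 Å too short, which counts as a hit. Turning to the oxygen that gives up H1, the path starts with O1-H1 measuring 0.97 Å at the reactant end of the path, and the saddle point has O1-H1 measuring 1.15 Å at the transition state. The forecast of 1.10 Å for O1-H1 was 0.05 Å too short, which counts as a hit. Over at O5 the saddle point has O5-H1 measuring 1.30 Å, and the path closes with O5-H1 measuring 0.97 Å at the product end of the path.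

How far has each bond come at this point? Here the charges are IAO charges and the bond orders are of Wiberg's kind, in the IAO basis, at B3LYP-D3(BJ)/def2-SVP. Around H6, the saddle point has a bond order of 0.35 for C6-H6 at the transition state and a bond order of 0.46 for C7-H6. Around H1, the structure has a bond order of 0.50 for O1-H1 and a bond order of 0.36 for O5-H1. The two carbon-oxygen bonds stand at a bond order of 1.35 for C6-O1 and a bond order of 1.38 for C7-O5. The moving hydrogen starts out as H6 with a charge of 0.13 e at the reactant end of the path and reaches the saddle point as H6 with a charge of 0.04 e at the transition state. Its new partner starts out as C7 with a charge of 0.28 e at the reactant end of the path and reaches the saddle point as C7 with a charge of 0.15 e at the transition state. At the transition state, C6-H6 is further along than O1-H1, and O1-H1 and O5-H1 are about equally far along at the transition state. Along the path the bonds change in one stage. The four forming and breaking bonds have made 48% of their change in bond order on average at the transition state. The blind forecast that the transition state would be central holds: this is a central transition state.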